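`[CH:2]#[N+:4][NH-:5].CN(C)C(=O)[C:8](C)=[CH2:6]>>CN(C)C(=O)[C@:8]1(C)[CH:2]=[N:4][NH:5][CH2:6]1`

`[CH:2]#[N+:4][NH-:5].CC[C:8](C)=[CH2:6]>>CC[C@:8]1(C)[CH:2]=[N:4][NH:5][CH2:6]1`

The two reactions shown share their class: either one, taken from left to right as drawn, is a 1,3-dipolar cycloaddition of a nitrile imine to an alkene.

Only one group differs between the two reactions: the dimethylcarbamoyl member has a dimethylcarbamoyl group on C8, and the ethyl member has an ethyl group there. On the left-hand side of each stand two separate molecules. One is the same nitrile imine in both members: C2 carries one hydrogen and a triple bond to N4, and N4, with a positive formal charge, is bonded to N5, which has a negative formal charge and one hydrogen. The other is an alkene with the double bond C8-C6, where C6 is a methylene end and C8 carries a methyl group and the changed group. On the right-hand side stands one molecule, a five-membered ring of C2, N4, N5, C6 and C8, with no formal charges. In both members the right-hand side has two new bonds, C2-C8 and N5-C6. No bond is lost outright. C8-C6 drops to a single bond, and C2-N4 is a double bond on the right. The changed group sits directly on C8, an atom whose bonds change: on the left at one end of the double bond, on the right on the ring carbon joined to C2 and C6.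

The level B3LYP-D3(BJ)/def2-SVP and electronic energy are common to the four reaction energies; lower means further towards the negative; at 1.0 kcal/mol or less apart, two reaction energies are too close to call; in the solvent model no structure is relaxed again: reactants and products stand as optimised in the gas phase; one definition serves both members: right-hand side less left-hand side, taken between the separate, relaxed molecules of the two sides.

Taken in the gas phase, the reaction energy is -60.0 kcal/mol in the dimethylcarbamoyl member's case and -60.4 kcal/mol in the ethyl member's; with a difference of 0.4 kcal/mol no lower member is named.

For the reaction energy in a conductor-like polarizable continuum model of acetonitrile the calculation returns -57.8 kcal/mol for the dimethylcarbamoyl member and -59.2 kcal/mol for the ethyl member; the ethyl member's reaction energy is the lower of the two, by 1.4 kcal/mol.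

Subtracting the dimethylcarbamoyl member's reaction energy from the ethyl member's gives the energy of a formal exchange: the ethyl member's reaction forwards, the dimethylcarbamoyl member's backwards.

Putting the conductor-like model of acetonitrile in place of the gas phase shifts the dimethylcarbamoyl member's reaction energy by +2.2 kcal/mol and the ethyl member's by +1.2 kcal/mol: the difference goes from -0.4 kcal/mol to -1.4 kcal/mol, a change of 1.0 kcal/mol.

For this class the count runs over 149 pairs, which draw on 178 reactions: the median sizes are 1.1 kcal/mol for the shift of a reaction energy and 0.8 kcal/mol for the change of a difference; in eight pairs out of ten the change stays at 1.2 kcal/mol or less; a lower member can be named in the gas phase in 101 pairs: in the conductor-like model of acetonitrile the same member is lower in 87, the other in none, and the call is too close in 14; this pair was itself counted.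

Given a further pair from this class, the difference in the gas phase serves as the estimate in the conductor-like model of acetonitrile, to within 1.2 kcal/mol eight times out of ten; the lower member stays the lower in 87 of 101 pairs that can be ranked; the 0.8 kcal/mol of a difference compares with 1.1 kcal/mol for a reaction energy on its own: larger, though not double; the accuracy of the continuum model is not what these counts test.

Carried over unchanged, this pair's difference would be off by 1.0 kcal/mol, within the 1.2 kcal/mol allowed; in the gas phase no lower member can be named, while in the conductor-like model of acetonitrile the ethyl member lies lower.

How often such an estimate holds was counted on some computed cases of the class; for further cases it may hold less often.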